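Reading off `C[C:9](=[CH2:3])[C:6](C)=[N+:2]=[N-:7]>>C[C:9]1=[C:6](C)[N:2]=[N:7][CH2:3]1`: a methyl group sits on C9 and another on C6, C3 is a bare methylene end, and N7 carries no substituent. As drawn, from left to right, this step is a 1,5-electrocyclisation of a vinyldiazo compound to a 3H-pyrazole. On the left stands an open-chain molecule: C3 is double-bonded to C9, C9 is singly bonded to C6, C6 is double-bonded to N2, and N2 is double-bonded to N7, with a formal plus on N2 and a formal minus on N7. On the right stands a neutral five-membered ring with no formal charges. Its atoms run C3, C9, C6, N2, N7. New on the product side is C3-N7, the one bond that forms; no drawn bond breaks. C3-C9 drops to a single bond, C6-N2 drops to a single bond, and C9-C6 rises to a double bond. Reaction energies are differences between the reactant and the product, each at its lowest located minimum; all energies are electronic energies in the gas phase; both levels are run on one set of geometries, from B3LYP-D3(BJ)/def2-SVP. From B3LYP/def2-SVP to B3LYP-D3(BJ)/def2-SVP this step's reaction energy goes from -9.6 kcal/mol to -9.3 kcal/mol; the shift is +0.3 kcal/mol. Within the class, over 97 counted steps, the same change of level shifts the reaction energy by +0.4 kcal/mol in the median, by 0.0 kcal/mol to +0.7 kcal/mol in eight of ten; among those counted, this step lies inside that span. With a further step of this class in hand, its reaction energy at B3LYP/def2-SVP plus 0.4 kcal/mol stands for the one at B3LYP-D3(BJ)/def2-SVP, with a margin of 0.4 kcal/mol, as far as that span reaches from the median; such a margin covers the move from one level to the other and says nothing of the error left at the second. For this step the rule yields -9.6 kcal/mol plus 0.4 kcal/mol, that is -9.2 kcal/mol, against -9.3 kcal/mol at B3LYP-D3(BJ)/def2-SVP; 0.1 kcal/mol apart, inside the margin. B3LYP-D3(BJ)/def2-SVP puts this step's reaction energy too high: on the same geometries ωB97M-V/def2-TZVP gives -16.3 kcal/mol.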